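`O=c1o[cH:5][cH:2][cH:1][c:7]1C(F)(F)F.FC(F)(F)[C:9]#[CH:3]>>O=C1O[C@@H:5]2[CH:2]=[CH:1][C@@:7]1(C(F)(F)F)[C:9](C(F)(F)F)=[CH:3]2`

`O=c1o[cH:5][cH:2][cH:1][c:7]1C(F)(F)F.c1coc([C:9]#[CH:3])n1>>O=C1O[C@@H:5]2[CH:2]=[CH:1][C@@:7]1(C(F)(F)F)[C:9](c1ncco1)=[CH:3]2`

The two reactions shown share their class: either one, taken from left to right as drawn, is a Diels-Alder reaction of a 2-pyrone with an alkyne.

The trifluoromethyl member and the oxazol-2-yl member share their pyrone on the left-hand side: a six-membered ring made up of a carbonyl carbon, a ring oxygen, C5 bonded to that oxygen, then C2, C1 and C7, with a trifluoromethyl group on C7. Beside it stands a terminal alkyne, with hydrogen on C3 and the varied group on C9. On the right-hand side of each member, the two molecules have become one bridged bicycle: a six-membered all-carbon ring spanned by a two-atom bridge of the carbonyl carbon and the ring oxygen. Two bonds are new in both members, C7-C9 and C5-C3. None of the drawn bonds breaks. C7-C1 drops to a single bond, and C2-C5 drops to a single bond. C1-C2 rises to a double bond, and C9-C3 drops from a triple to a double bond. The one group that is changed is the group on C9: a trifluoromethyl group in the trifluoromethyl member, and in the oxazol-2-yl member an oxazole ring bonded through the carbon between its nitrogen and oxygen. On the left-hand side, C9 is an alkyne carbon. On the right-hand side, the group is still directly on C9, which now holds the new bond to C7 and the double bond to C3.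

What is compared throughout is the electronic reaction energy in the gas phase; a reaction energy is, for both members, the difference between the separate, relaxed molecules of the two sides, left-hand side subtracted from right-hand side; two reaction energies within 1.0 kcal/mol of each other are too close to call; otherwise the more negative one is named as the lower; structures are not part of the comparison: reactants and products are those optimised at B3LYP-D3(BJ)/def2-SVP for both levels.

The trifluoromethyl member's reaction energy at B3LYP-D3(BJ)/def2-SVP amounts to -39.7 kcal/mol, the oxazol-2-yl member's to -37.4 kcal/mol; the difference comes to 2.3 kcal/mol, and the lower value belongs to the trifluoromethyl member.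

At ωB97M-V/def2-TZVP, -40.9 kcal/mol is computed as the reaction energy of the trifluoromethyl member, -39.2 kcal/mol as that of the oxazol-2-yl member: the trifluoromethyl member is lower in reaction energy by 1.7 kcal/mol.

The oxazol-2-yl member's reaction energy less the trifluoromethyl member's equals the energy of an exchange on paper, in which the oxazol-2-yl member's reaction runs forwards and the trifluoromethyl member's backwards.

On going from B3LYP-D3(BJ)/def2-SVP to ωB97M-V/def2-TZVP the reaction energy of the trifluoromethyl member shifts by -1.2 kcal/mol, the one of the oxazol-2-yl member by -1.8 kcal/mol; the difference was +2.3 kcal/mol and becomes +1.7 kcal/mol: a change of 0.6 kcal/mol.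

For 533 pairs from 315 reactions of the class, the median shift of a reaction energy is 1.9 kcal/mol in size, the median change of a difference 0.4 kcal/mol; eight in ten differences change by 0.9 kcal/mol or less; for the 414 pairs that can be ranked at B3LYP-D3(BJ)/def2-SVP, the ranking at ωB97M-V/def2-TZVP is the same in 391, reversed in none and too close to call in 23; that count includes this pair.

For one more pair from the class, carry the difference at B3LYP-D3(BJ)/def2-SVP over unchanged; eight times out of ten the difference at ωB97M-V/def2-TZVP lies within 0.9 kcal/mol of that; in 391 of the 414 ranked pairs the lower member stays the same; single reaction energies are shifted at least twice as much, 1.9 kcal/mol against 0.4 kcal/mol in the median; agreement between the two settings is counted; the accuracy of either level is a separate matter.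

In this pair the difference changes by 0.6 kcal/mol, within the rule's 0.9 kcal/mol; the ranking is the same both times: the trifluoromethyl member lies lower at B3LYP-D3(BJ)/def2-SVP and at ωB97M-V/def2-TZVP.

How often such an estimate holds was counted on some computed cases of the class; for further cases it may hold less often.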